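In the reaction drawn as `C(OC(N[C@H:7]1CC(=O)NC1=O)=O)c1ccccc1.O=C1[N:4]([O:3])C(=O)c2c1cccc2>>N([C:7]1CC(NC1=O)=O)C(OCc1ccccc1)=O.c12ccccc1C([N:4](C2=O)[OH:3])=O`, the substrate carbon C7 carries one hydrogen, H7, and three further groups: a ring methylene, a ring carbonyl carbon and the nitrogen of a benzyloxycarbonyl-protected amine. The substrate ring has five atoms, four carbons and one nitrogen, and two carbonyl groups flank that nitrogen. In the phthalimide oxyl, O3 is bonded to N4 alone, and N4 also carries two carbonyl carbons. These carbons belong to a five-membered ring fused to a benzene ring. A comparison of the two sides shows that C7-H7 breaks and H7-O3 forms. Each side carries one unpaired electron as drawn: on O3 in the reactants and on C7 in the products. This is a hydrogen atom transfer to the phthalimide N-oxyl radical.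

How long are the two bonds to H7 at the saddle? The computed structure shows H7-O3 of length 1.25 Å and C7-H7 at 1.30 Å at the transition state. Beside these stand C7-H7 at 1.10 Å at the path's reactant end and H7-O3 at 0.98 Å at the product end of the path. The bond N4-O3 is drawn single on both sides, which leaves open what the calculation finds for it. Three structures give N4-O3 measuring 1.25 Å at the path's start, N4-O3 at 1.32 Å in the transition state and N4-O3 at 1.36 Å at the product end.

How high does the barrier lie, and where do the products lie in energy? For these energies, gas-phase electronic energy is meant, counted from the complex of the two partners. The energies and coordinates stem from the neural network potential OrbMol v2. The potential imitates ωB97M-V with def2-TZVPD. A small network taught on like steps at the potential's target DFT level corrected the electronic energies. The calculation gives the step a 23.0 kcal/mol barrier. The same calculation assigns it a -2.0 kcal/mol reaction energy, between the two end minima, where the products stay together as one complex. The start is one located arrangement of the partners, in one conformer, which need not be the lowest. Zero-point energy is not part of the electronic energies, while a hydrogen moves in this step. A hydrogen bond that is not drawn joins the former H7 to a carbonyl oxygen (three bonds from C7) at the end.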